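`[Cl:5][C:2][Cl:1].COC[C:4]#[CH:3]`

The bonds that have to be made are C2-C3 and C2-C4, and the bond that goes down in order as drawn is C3-C4, in the reaction `[Cl:5][C:2][Cl:1].COC[C:4]#[CH:3]>>COC[C:4]1=[CH:3][C@@:2]1([Cl:5])[Cl:1]`. The step drawn here, read from left to right, is an addition of a singlet carbene to an alkyne (a cyclopropene forms).

The partner `[Cl:5][C:2][Cl:1]` is dichlorocarbene. Its carbon, C2, carries Cl1 and Cl5, has no hydrogen and has no other neighbour. The partner `[CH:3]#[C:4]COC` is methyl propargyl ether, a terminal alkyne. C3 is the terminal alkyne carbon and bears one hydrogen. C4 is the internal alkyne carbon and bears a methoxymethyl group, attached through its methylene carbon. The oxygen of that group is not a reacting atom: it stands two bonds away from C4, with the methylene carbon between them, and a methyl group completes the ether on its other side.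

The product is `COC[C:4]1=[CH:3][C:2]1([Cl:5])[Cl:1]`, and it contains a three-membered ring made of carbon atoms alone, with one carbon-carbon double bond inside it. Its ring atoms are C2, C3 and C4. Two bonds form in this step, C2-C3 and C2-C4, and C2 is the shared end of both. As drawn, C2 goes from two neighbours to four: Cl1, Cl5, C3 and C4. The triple bond C3-C4 drops to a double bond, and that double bond stands in the ring opposite C2.

The groups on the reacting atoms are the same as drawn on both sides of the arrow. C2 bears Cl1 and Cl5, C3 bears its hydrogen, and C4 bears the methoxymethyl group. The two ends of the alkyne therefore carry different groups, a hydrogen on C3 and a carbon chain on C4, whereas both substituents on C2 are chlorine atoms. Every atom of the two partners reappears in the one product, and nothing leaves.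

Energies are electronic, at B3LYP-D3(BJ)/def2-SVP in the gas phase, counted from the complex of the two partners; how far a bond has come means the share made of its change in Wiberg bond order between the path's two ends. 1.0 kcal/mol up to the saddle point, -66.5 kcal/mol from end to end of the path. The saddle point has C2-C3 at 2.24 Å (bond order 0.26) and C2-C4 at 2.76 Å (bond order 0.18). On the mean the two forming bonds have come 18% of their way at the saddle point; the 45 steps of its class computed alike show a median of 26%, eight of ten between 18% and 31%: this step lies at the lower edge of that span. Up to a reaction energy of -66.8 kcal/mol, their median, these steps make up the more downhill half, with saddle points at a median of 26%; the other half at 24%: in this class the two halves do not part clearly; this step is of the less downhill half. Beside two other classes computed alike, from the most downhill on, each with its median reaction energy and the median of how far the bonds have come at its saddle points: this step's own class, 45 steps: -66.8 kcal/mol, 26%; 32 steps of the kind a cycloreversion of a primary ozonide to a carbonyl oxide and a carbonyl compound: -10.1 kcal/mol, 54%; 58 steps of the kind a 1,5-electrocyclisation of a vinyldiazo compound to a 3H-pyrazole: -2.4 kcal/mol, 41%. At the more reliable ωB97M-V/def2-TZVP the median reaction energy for the 1,5-electrocyclisation of a vinyldiazo compound to a 3H-pyrazole would be about -9 kcal/mol in place of -2.4 kcal/mol.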